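Which groups sit on or next to the reacting atoms? The step as drawn is `COC(=O)c1cccc([C:5]#[N+:2][S-:7])c1.[CH2:4]=[CH2:8]>>COC(=O)c1cccc([C:5]2=[N:2][S:7][CH2:8][CH2:4]2)c1`.

The step drawn here, read from left to right, is a 1,3-dipolar cycloaddition of a nitrile sulfide to an alkene.

What does the left side hold? One molecule is `COC(=O)c1cccc([C:5]#[N+:2][S-:7])c1`, with a chain of three reacting atoms, C5, N2 and S7. C5 is attached to a benzene ring, and that ring also carries a methyl ester group, meta to C5. C5-N2 is drawn as a triple bond. N2 bears a formal positive charge, and S7 bears a formal negative charge. S7 is the terminal atom of the chain and carries no substituent.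

The other molecule is ethene, `[CH2:4]=[CH2:8]`. Its atoms C4 and C8 are methylene ends, each with two hydrogens, and a double bond joins them. The two ends are alike as drawn, and only their labels tell them apart.

What does the right side hold? There is a single neutral molecule, `COC(=O)c1cccc(C2=NSCC2)c1`, with no formal charges. It contains a five-membered ring, and the ester-bearing benzene ring is a substituent on that ring.

Which bonds are new, and which are gone? Two bonds form, C5-C4 and S7-C8, and each joins one methylene end to one end of the chain. C4-C8 drops to a single bond. C5-N2 is drawn as a double bond in the product. No bond breaks as drawn.

A reaction energy is the difference between the separate, relaxed molecules of the two sides; electronic energies in the gas phase are used throughout; both levels are run on one set of geometries, from B3LYP-D3(BJ)/def2-SVP.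

The reaction energy of this step is -46.9 kcal/mol at B3LYP-D3(BJ)/def2-SVP, -54.3 kcal/mol at ωB97M-V/def2-TZVP; the shift is -7.4 kcal/mol.

For this class (792 counted steps), the shift has its median at -7.6 kcal/mol; -9.4 kcal/mol to -6.3 kcal/mol holds eight of ten; among those counted, this step lies inside that span.

Given a further step of the class, take 7.6 kcal/mol off the value at B3LYP-D3(BJ)/def2-SVP, and the result estimates that step's reaction energy at ωB97M-V/def2-TZVP, usually to within 1.8 kcal/mol (how far that span reaches from its median); the margin is on the shift between the two levels alone, not on how accurate either level is.

Applied to this step, the rule turns -46.9 kcal/mol into -54.5 kcal/mol (less 7.6 kcal/mol), where ωB97M-V/def2-TZVP gives -54.3 kcal/mol, 0.2 kcal/mol away, inside the margin.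

How often such an estimate holds was counted on some computed cases of the class; for further cases it may hold less often.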